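`COC(=O)[C:6]#[N+:4][N-:7]C.CCS(=O)(=O)[C:2]#[N:8]`

Five atoms make up the ring in which the bonds change at the saddle point: C6, N4 and N7 from one molecule, C2 and N8 from the other. The reaction as drawn is `COC(=O)[C:6]#[N+:4][N-:7]C.CCS(=O)(=O)[C:2]#[N:8]>>CCS(=O)(=O)[c:2]1[n:7](C)[n:4][c:6](C(=O)OC)[n:8]1`. As drawn, from left to right, this step is a 1,3-dipolar cycloaddition of a nitrile imine to a nitrile.

I start with what each partner brings to the flask. The nitrile imine offers a chain of three reacting atoms. C6 has two neighbours: the carbonyl carbon of a methyl ester group on one side and N4 on the other, joined to N4 by a triple bond as drawn. N4 carries the formal plus charge and has no group of its own; its other neighbour is N7. N7 carries the formal minus charge and a methyl group. The nitrile offers two reacting atoms. C2 bears the sulfur of an ethylsulfonyl group, and a triple bond joins C2 to N8, a terminal nitrogen with nothing else on it. None of the five reacting atoms carries a hydrogen.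

Two bonds form. C6-N8 joins the ester-bearing carbon of the nitrile imine to the nitrogen of the nitrile. N7-C2 joins the methyl-bearing nitrogen to the sulfonyl-bearing carbon. No pair of atoms comes apart in this step. C6-N4 and N8-C2 are triple bonds as drawn in the reactants and ring bonds in the product, while N4-N7 is drawn as a single bond on both sides. The formal charges on N4 and N7 are gone in the product, which is drawn neutral at every atom.

The product is a five-membered ring of three nitrogens and two carbons. Going round it from the methyl-bearing nitrogen, the atoms run N7, N4, C6, N8, C2 and back to N7. The three groups that came in are all still there: the methyl group on N7, the methyl ester group on C6, the ethylsulfonyl group on C2. N4 and N8 bear no group. The methyl group on N7 and the ethylsulfonyl group on C2 stand on neighbouring ring atoms, and C6, with its ester, lies between N4 and N8.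

A bond's progress is the share made of its change in Wiberg bond order from end to end of the path; the energies, electronic, in the gas phase, at B3LYP-D3(BJ)/def2-SVP, count from the complex of the two partners. This step's barrier is 4.9 kcal/mol and its reaction energy -85.2 kcal/mol. The saddle point has C6-N8 at 2.39 Å (bond order 0.17) and N7-C2 at 2.14 Å (bond order 0.25). At the saddle point the two forming bonds have come 15% of their way on the mean; its class, 47 steps computed alike, has a median of 17%, with eight of ten from 15% to 18%: this step lies at the lower edge of that span, within a point of its end. Halved at the median of their reaction energies, -78.0 kcal/mol, these steps show a median of 17% at the saddle points of the more downhill half and of 17% in the other half: within a point of each other: in this class the two halves do not part; this step is of the more downhill half. Three classes computed alike, in the order of their median reaction energies, each with that median and with the median of how far the bonds have come at its saddle points: this step's own class, 47 steps: -78.0 kcal/mol, 17%; 376 steps of the kind a [2+2] cycloaddition of a ketene with a carbonyl compound to a beta-lactone: -30.4 kcal/mol, 34%; 51 steps of the kind a ring opening of an aziridine to an azomethine ylide: -1.2 kcal/mol, 58%. Eight of ten or more of the steps of this step's class keep within 2 points of its median; allow for as much on a next step of the class. At the more reliable ωB97M-V/def2-TZVP the median reaction energy for the ring opening of an aziridine to an azomethine ylide would be about +7 kcal/mol in place of -1.2 kcal/mol, so over half of the steps counted for it are uphill, not downhill.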